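A pair of opposite charges, on two neighbours of one carbon, is the first thing to strike the eye: `c1(ccc(cc1)Oc1c(cc(C(F)(F)F)cc1)Cl)[C@@]1(C#CC)C[C@H]1[C@]([O-:8])(OCC(F)(F)F)[NH2+:7]CCC.[nH:9]1cccc[c:6]1=[O:10]>>CCC[NH:7][C@@]([C@H]1[C@](c2ccc(Oc3ccc(C(F)(F)F)cc3Cl)cc2)(C#CC)C1)([OH:8])OCC(F)(F)F.[OH:10][c:6]1cccc[n:9]1`. The forecaster reasoned that such a separation across a single carbon should be very costly in the gas phase. It thought that only the bridging pyridone would ease that cost.

The drawing shows a proton relay by way of 2-pyridone which converts a zwitterionic tetrahedral adduct into the neutral one.

The drawing shows which bonds are in play: N7-H7 and N9-H9 break, while O8-H9 and H7-O10 form. Three things have to be known: how high the barrier is, and how far each of the two breaking bonds is stretched at the saddle point. What could be argued before any number existed?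

The forecaster expected O8 to remain a powerful base despite the trifluoroethoxy group. It reasoned that N7 should be a fairly strong acid. The forecaster concluded that so favourable a transfer within a preorganised ring should have a low barrier. The forecaster argued that the charged oxygen should pull first, so H9 should lead. It assumed that H7 would hang back, since O10 would become strongly basic only once N9 had given up its proton. It expected N9-H9 to be clearly stretched at the transition state. It expected N7-H7 to be only modestly lengthened there.

What do the numbers below rest on? Both energies and geometries rest on a neural network potential, OrbMol v2. The zero is the minimum on the reactant side, with gas-phase electronic energy; at the reactant end the molecules lie together as a single complex.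

What is the barrier, then? The calculation yields a barrier that comes to 4.0 kcal/mol. The blind forecast of 2.0 kcal/mol for the barrier lies 2.0 kcal/mol under the calculated value. For the step as a whole, the computed figure is a reaction energy of -2.5 kcal/mol from one end of the path to the other, the products staying together as one complex. A single conformer and arrangement of the partners was followed, and a lower one may exist.

What of the two bonds that form? The optimised structures place an O8-H9 distance of 1.15 Å in the transition state beside O8-H9 at 0.99 Å at the product end. For the other new bond they have H7-O10 of length 1.47 Å at the saddle point and an H7-O10 distance of 1.00 Å at the product end. Set side by side at the transition state, H7-O10 in the transition structure, 1.47 Å, is longer than O8-H9, 1.15 Å.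

Distances are one measure, and bond order is another: GFN2-xTB yielded the Wiberg bond orders. The forming pair stands at an O8-H9 bond order of 0.50 in the transition structure and an H7-O10 bond order of 0.20. The breaking pair stands at an N7-H7 bond order of 0.69 and an N9-H9 bond order of 0.37. For the carbonyl of the pyridone, the figure is an O10-C6 bond order of 1.39.

Now the two questions on stretching. At the ring nitrogen, the calculation places an N9-H9 distance of 1.06 Å at the reactant end beside N9-H9 at 1.35 Å at the saddle. The forecast of 1.28 Å for N9-H9 is 0.07 Å shorter than the calculated value.

And at the nitrogen that gives up H7? The computed structures have an N7-H7 separation of 1.05 Å at the start of the path and an N7-H7 distance of 1.10 Å in the transition state. The forecast of 1.10 Å for N7-H7 is exactly the calculated value. The potential mimics ωB97M-V in def2-TZVPD. The energy of the saddle point was lowered by three tenths of a kcal/mol, to agree with DFT on like steps. The electronic energies hold no zero-point energy, while a hydrogen moves in this step.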